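Two bonds have to be made in `[F:3][C:4][F:5].CC(C)[C:8]#[C:7]c1ccccc1>>CC(C)[C:8]1=[C:7](c2ccccc2)[C@:4]1([F:3])[F:5]`: C4-C8 and C4-C7, and the drawing marks no bond as broken. As drawn, from left to right, this step is an addition of a singlet carbene to an alkyne (a cyclopropene forms). The left side holds two separate molecules. The first, `[F:3][C:4][F:5]`, is difluorocarbene: its carbon, C4, carries the fluorine atoms F3 and F5, has two bonds in all and bears no formal charge. The second, `CC(C)[C:8]#[C:7]c1ccccc1`, is an internal alkyne with its triple bond between C7 and C8. A phenyl group sits on C7 and an isopropyl group on C8, and neither alkyne carbon carries a hydrogen atom. The right side holds one molecule, `CC(C)[C:8]1=[C:7](c2ccccc2)[C:4]1([F:3])[F:5]`, a cyclopropene with a three-membered ring. C8-C7, drawn as a triple bond on the left, is drawn as a double bond on the right, and it is the double bond of the ring. C4 has four bonds on the product side and is the saturated corner of the ring, with its pair of fluorine atoms. The two sides hold the same fourteen non-hydrogen atoms, three from the carbene and eleven from the alkyne. Everything here is at B3LYP-D3(BJ)/def2-SVP in the gas phase, the geometries and harmonic frequencies too; a reaction energy here is the product side's energy less the reactant side's, taken between the separate, relaxed molecules of the two sides; in this class two molecules become one; 298.15 K, every species an ideal gas at 1 atm. The correction of this step is +17.2 kcal/mol: its reaction energy is -58.3 kcal/mol in electronic energy and -41.1 kcal/mol in free energy. Two molecules end as one, so free motion has turned into vibration: the entropy term alone comes to +14.4 kcal/mol; the remaining +2.8 kcal/mol of the correction comes from zero-point energy and thermal enthalpy. Taking every class together, over 22,021 computed steps in which two molecules become one, none larger than 28 non-hydrogen atoms, the median of the corrections is +18.1 kcal/mol and four in five fall between +16.1 kcal/mol and +19.7 kcal/mol; where no class is known, add 18.1 kcal/mol to the electronic reaction energy and keep a margin of 2.0 kcal/mol. That margin comes from the classes counted, most of them cycloadditions, and does not hold for every class: many steps that join two molecules add only about 15 kcal/mol. Counting this class alone, 239 steps give a median correction of +16.0 kcal/mol, four in five between +15.2 kcal/mol and +16.9 kcal/mol; the step told here stands over that range. For a further step of the class: add 16.0 kcal/mol to its electronic reaction energy to obtain the one in free energy; margin 0.9 kcal/mol (how far that range reaches from its median); what the margin covers is the correction's spread, not the error of a reaction energy. Here the rule by the count of molecules yields -40.2 kcal/mol and the calculation -41.1 kcal/mol: a gap of 0.9 kcal/mol, inside that rule's margin of 2.0 kcal/mol. The class's rule on this step: -58.3 kcal/mol plus 16.0 kcal/mol gives -42.3 kcal/mol, 1.2 kcal/mol from the computed -41.1 kcal/mol, outside the class's margin of 0.9 kcal/mol; the nearer estimate is the coarser one. B3LYP-D3(BJ)/def2-SVP puts this step's electronic reaction energy too low: on the same geometries ωB97M-V/def2-TZVP gives -52.2 kcal/mol.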